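Which bonds have to be made and which have to be broken, by atom label, in `O=[N+]([O-])[C:1](CCCC/[CH:8]=[CH:4]/[CH:2]=[CH2:5])=[CH2:6]>>O=[N+]([O-])[C@:1]12CCCC[C@H:8]1[CH:4]=[CH:2][CH2:5][CH2:6]2`?

The step drawn here, read from left to right, is an intramolecular Diels-Alder reaction.

Two bonds form, C5-C6 and C8-C1, and every pair of atoms joined in the reactant stays joined; what has to be given up is double-bond character. The reactant is one open chain. At one end stands C1, which bears a nitro group and is joined by a double bond to the methylene end C6. From C1 a tether of four methylene groups runs to C8. C8 carries one hydrogen and is joined by a double bond to C4; C4 is joined by a single bond to C2, and C2 by a double bond to the methylene end C5. The four atoms C8, C4, C2 and C5 are the diene, and the double bond between C1 and C6 is the second reacting unit of the same molecule. C4 and C2 carry one hydrogen each, C5 and C6 two each, and C1 carries none. The nitrogen of the nitro group bears a formal positive charge and one of its oxygens a formal negative charge, so the molecule as a whole is neutral.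

In the same step C5-C2 drops to a single bond, C4-C8 drops to a single bond and C6-C1 drops to a single bond, while C2-C4 rises to a double bond.

The product has a new six-membered ring of C1, C8, C4, C2, C5 and C6, whose one double bond lies between C2 and C4. The tether, with C1 and C8, makes a second six-membered ring, and the two rings share the new C8-C1 bond. C1 now bears the nitro group, the tether, C6 and C8; C8 bears one hydrogen, and both are drawn as stereocentres.

In this class one molecule passes through the saddle point; level, geometries and harmonic frequencies: B3LYP-D3(BJ)/def2-SVP, gas phase; both barriers count from the reactant at its lowest located minimum.

Vibrations keep half a quantum each even at absolute zero: the zero-point energy; its change on the way to the saddle point goes into the barrier.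

This reaction's barrier: 14.6 kcal/mol in electronic energy, 15.7 kcal/mol with zero-point energy; the correction is +1.1 kcal/mol.

Four in five of 338 counted reactions of the class show a correction from +0.4 kcal/mol to +1.1 kcal/mol, median +0.8 kcal/mol.

What to try on a further reaction of the class: add 0.8 kcal/mol, allow a margin of 0.4 kcal/mol; at least four cases in five stayed inside that.

For this reaction the sum is 15.4 kcal/mol, the computed barrier 15.7 kcal/mol: a gap of 0.3 kcal/mol, inside the margin.

How often such an estimate holds was counted on some computed cases of the class; for further cases it may hold less often.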